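`COC(=O)[C@H:7]1[CH2:4][C:5](=O)[O:6]1`

C4-C5, C7-O6, C4-C7 and O6-C5 are the four bonds that have to change in `COC(=O)[C@H:7]1[CH2:4][C:5](=O)[O:6]1>>COC(=O)[CH:7]=[CH2:4].O=[C:5]=[O:6]`. The reactant is a four-membered lactone whose ring runs from C7 to C4, on to C5 and O6, and back to C7. C7 is a ring carbon bearing one hydrogen and the methyl ester group, and it is the one stereocentre of the molecule. C4 is a methylene carbon between C7 and C5. C5 is the lactone carbonyl carbon, bonded to C4, to O6 and, by a double bond, to an oxygen outside the ring. O6 is the ring oxygen, singly bonded to C5 and to C7.

C4-C5 and C7-O6 break. These two bonds share no atom, so the ring comes apart into two fragments: one holds C4 and C7, the other C5 and O6. No connection between previously unbonded atoms is needed. C4-C7 and O6-C5 are single bonds in the ring, and each rises to a double bond. The fragment with C4 and C7 is the alkene `[CH2:4]=[CH:7]C(=O)OC`, the methyl ester of acrylic acid, which has the ester group on C7 and a methylene end at C4. In this alkene C7 has three neighbours, and the stereocentre of the reactant is gone. The fragment with C5 and O6 is carbon dioxide, `O=[C:5]=[O:6]`, in which C5 has two neighbours, both oxygens, each held by a double bond. In electron bookkeeping, the pair lost with C4-C5 ends up in C4-C7, and the pair lost with C7-O6 ends up in O6-C5. The reactant and both products are neutral as drawn, and the ester group changes no bond. One molecule gives two. In the transition state of this step, the carbonyl group of the methyl ester is s-cis to the forming C4-C7 double bond.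

How high is the barrier to this fragmentation? Each number in a solvent rests on single points at the gas-phase geometries, in electronic energy at B3LYP-D3(BJ)/def2-SVP, and is set against the gas phase; the barrier is counted from the minimum at the reactant end of the path; up to 0.5 kcal/mol counts as about the same. For the fragmentation of `COC(=O)[C@H:7]1[CH2:4][C:5](=O)[O:6]1`, the calculation gives a barrier of 38.7 kcal/mol in the gas phase. In acetonitrile the conductor-like model lowers the barrier by 0.2 kcal/mol and SMD lowers it by 0.2 kcal/mol: both count as about the same as in the gas phase. In toluene the conductor-like model leaves the barrier unchanged to the tenth of a kcal/mol and SMD lowers it by 0.1 kcal/mol: both count as about the same as in the gas phase. In the conductor-like model the barrier comes out about the same in acetonitrile and in toluene: 0.2 kcal/mol apart. The charges are IAO charges. The labelled atoms are C4, C5, O6 and C7, the four ring atoms as drawn: C4-C5 and C7-O6 break, and C4-C7 and O6-C5 rise to double bonds. The labelled atoms bear 0.25 e more charge, whatever its sign, at the transition state than at the reactant end of the path. Of every 100 steps computed alike whose labelled atoms bear over 0.10 e more charge, signs aside, at the transition state, acetonitrile in the conductor-like model lowers the barrier in 64, leaves it about the same in 20 and raises it in 16: this step is one of the 20 with about the same barrier; in SMD acetonitrile leaves this step's barrier about the same.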